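In `C=CC[N+:6](=[CH2:9])[O-:7].Br[C:1]#[CH:2]>>C=CC[N:6]1[CH2:9][C:1](Br)=[CH:2][O:7]1`, the nitrone on the left carries an allyl group on N6, and N6 is also bonded to O7 and, by a double bond, to the methylene end C9. N6 bears the formal positive charge and O7 the formal negative charge. C9 bears two hydrogens and no other substituent. The alkyne has two carbons joined by the triple bond C1-C2: C1 bears the bromine atom and C2 bears a hydrogen atom. As drawn, from left to right, this step is a 1,3-dipolar cycloaddition of a nitrone to an alkyne.

The atoms C9, N6 and O7 form the three-atom unit of the nitrone, and its two ends, C9 and O7, are the atoms that bond to the alkyne. The alkene of the allyl group carries no reacting label and is drawn unchanged on both sides. The drawing fixes one orientation of the alkyne; the opposite orientation is a different step and is not treated here. Two bonds form: C9-C1, between the methylene carbon and the bromine-bearing carbon, and O7-C2, between the oxygen and the hydrogen-bearing carbon. C9-N6 drops to a single bond, and C1-C2 is drawn as a double bond on the right. Both reactants enter the product whole, with no atom lost. The product `C=CC[N:6]1[CH2:9][C:1](Br)=[CH:2][O:7]1` holds a new five-membered ring containing nitrogen and oxygen as neighbours. N6 and O7 now bear no formal charge, C9 is a ring methylene, and C1 and C2 are the alkene carbons of the ring, with the bromine atom on C1.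

Both barriers are electronic energies in the gas phase, counted from the separated molecules, on geometries from B3LYP-D3(BJ)/def2-SVP. From B3LYP/def2-SVP to B3LYP-D3(BJ)/def2-SVP this step's barrier goes from 14.3 kcal/mol to 7.2 kcal/mol: by -7.1 kcal/mol. The 194 steps of its class computed alike show -7.7 kcal/mol in the median for that change, eight of ten between -9.1 kcal/mol and -6.1 kcal/mol: this step lies inside that span. Add the class's median to a barrier at B3LYP/def2-SVP: in eight of ten or more of these steps the sum lay within 1.6 kcal/mol of the barrier at B3LYP-D3(BJ)/def2-SVP; on a next step of the class allow for as much. Tried on this step: 6.6 kcal/mol expected, 7.2 kcal/mol found at B3LYP-D3(BJ)/def2-SVP: off by 0.6 kcal/mol, inside the allowance.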